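`C[C:5]1=[CH:2][CH:8]=[CH:3]C1.C[CH:9]=[O:6]>>C[C@@:5]12C[C@@H:3]([CH:8]=[CH:2]1)[C@@H:9](C)[O:6]2`

`Cl[C:5]1=[CH:2][CH:8]=[CH:3]C1.C[CH:9]=[O:6]>>C[C@H:9]1[C@@H:3]2C[C@@:5](Cl)([CH:2]=[CH:8]2)[O:6]1`

The pair shown is made of two reactions of a single class: from left to right as drawn, a hetero-Diels-Alder reaction of a diene with a heterodienophile each time.

The single change between the two: the group on C5, a methyl group in the methyl member, a chloro group in the chloro member. Left-hand side of each: a five-membered carbon ring carrying that group, with double bonds at C2-C5 and C3-C8, plus acetaldehyde with its double bond C9-O6. Right-hand side of each: one bicyclic molecule, in which O6 and C9 bridge C5 and C3 of the old ring. Going from left to right, same for both members: C3-C9 forms and C5-O6 forms. C2-C5, C3-C8 and C9-O6 each drop to a single bond, and C8-C2 rises to a double bond. The changed group sits directly on C5 on both sides, and C5 is an atom whose bonds change: it takes the new bond to O6.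

What is compared throughout is the reaction energy at B3LYP-D3(BJ)/def2-SVP in the gas phase; right-hand side less left-hand side, taken between the separate, relaxed molecules of the two sides: that is either member's reaction energy; a difference of 1.0 kcal/mol or less is too close to call; above that, the lower reaction energy is the more negative or less positive one; reactants and products keep the structures optimised at B3LYP-D3(BJ)/def2-SVP, where their harmonic frequencies are computed as well; each free energy is that of ideal gases at 1 atm and 298.15 K; two molecules end as one in both reactions: translation and rotation are given up for vibration, a loss of entropy that the free energy counts and the electronic energy does not.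

For the reaction energy in electronic energy the calculation returns -10.1 kcal/mol for the methyl member and -9.0 kcal/mol for the chloro member: the methyl member is lower in reaction energy by 1.1 kcal/mol.

The methyl member's reaction energy in free energy amounts to 9.1 kcal/mol, the chloro member's to 9.8 kcal/mol: a difference of 0.7 kcal/mol, too close to call.

Run the chloro member's reaction forwards and the methyl member's backwards, on paper: the energy of that exchange is the chloro member's reaction energy less the methyl member's.

Between electronic energy and free energy the shifts in reaction energy are +19.2 kcal/mol for the methyl member, +18.8 kcal/mol for the chloro member; the difference was +1.1 kcal/mol and becomes +0.7 kcal/mol: a change of 0.4 kcal/mol.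

From 470 reactions of this class 479 pairs were formed and counted: a reaction energy shifts by 18.9 kcal/mol in the median, a difference by 0.3 kcal/mol (sizes only); eight in ten differences change by 0.7 kcal/mol at most; a lower member is named in electronic energy in 337 pairs; in free energy that member stays lower in 317, gives way in none, and the call is too close in 20; this pair is part of that count.

For one more pair from the class, no correction is applied: the difference in electronic energy is taken over in free energy, and eight times out of ten that misses by 0.7 kcal/mol or less; the ranking is kept in 317 of 337 ranked pairs; the 0.3 kcal/mol of a difference compares with 18.9 kcal/mol for a reaction energy on its own: at least double; agreement between the two settings is counted; the accuracy of the harmonic treatment is a separate matter.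

This pair: a change of 0.4 kcal/mol in the difference, within the 0.7 kcal/mol that covers eight pairs in ten; the ranking that can be given in electronic energy, with the methyl member lower, is too close to call in free energy.

How often such an estimate holds was counted on some computed cases of the class; for further cases it may hold less often.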